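Which groups sit at the reacting atoms of `N[C@@H:2]([OH:6])[O:8][CH:7]=O`? C2 carries an amino group, a hydrogen, the hydroxyl oxygen O6 and the bridging oxygen O8, and it is drawn with a defined configuration. O8 ties C2 to C7, a formyl carbon with its own hydrogen and a doubly bonded oxygen.

What does this one molecule become? As drawn it gives two molecules, formamide and formic acid: `N[C@@H:2]([OH:6])[O:8][CH:7]=O>>N[CH:2]=[O:8].O=[CH:7][OH:6]`. In this step, as in every member of its class, a carbon-oxygen bond forms, two carbon-oxygen bonds break and a carbon-oxygen single bond becomes a double bond; the members are steps that start from one molecule, all from two public data sets and recomputed here. Membership goes by the changing bonds and by which of them share an atom, not by what else the molecule bears; the largest member has 10 non-hydrogen atoms.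

Which bonds carry that change? O6 is bonded to C2 in the reactant and to C7 in the product: C2-O6 breaks and the new bond C7-O6 forms. C7-O8 breaks, and C2 and C7 stand in separate molecules.

What do C2 and C7 bear in the products? C2-O8 rises to a double bond, and C2 now holds that oxygen beside its amino group and hydrogen, in `NC=O`. C7 now holds the hydroxyl group of O6 beside its hydrogen and its doubly bonded oxygen, in `O=CO`.

What shape do the reacting atoms take between these two ends? At the saddle point C2, O6, C7 and O8 form a ring of four atoms.

Both barriers count from the minimum at the reactant end of the path, at B3LYP-D3(BJ)/def2-SVP in the gas phase, with geometries and harmonic frequencies of that level; in this class one molecule passes through the saddle point. A barrier with zero-point energy is the electronic barrier plus the change in the energy that vibrations retain at absolute zero. A correction of -1.6 kcal/mol leads from this step's barrier of 37.4 kcal/mol in electronic energy to 35.8 kcal/mol with zero-point energy. 110 steps counted for the class: a median correction of -2.7 kcal/mol, four in five between -3.4 kcal/mol and -1.6 kcal/mol; this step's correction lies at the upper end of that range. The rule to carry over: electronic barrier less 2.7 kcal/mol gives the barrier with zero-point energy, within 1.1 kcal/mol for at least four in five counted steps. Applied here the rule yields 34.7 kcal/mol, the calculation 35.8 kcal/mol; that leaves 1.1 kcal/mol, which is inside the margin.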